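Look at the board with me: `CC(C)C[C@H]1C[C@@:3]2(C)[N:6]=[N:9][C@@H:7]1[N:8]=[N:5]2>>CC(C)C[C@H]1C[C:3](C)=[N:6][N:9]=[CH:7]1.[N:8]#[N:5]`.

The forecaster thought at once of a cage giving up one of its nitrogen bridges as dinitrogen. You have the drawn structures and no computer, so let us read them the same way before we go any further. What is linked to what? C3 and C7 are the bridgeheads, and three bridges join them. One bridge is N6 and N9, doubly bonded to each other. A second is N5 and N8, also doubly bonded. The third is a pair of carbons, a methylene and a ring carbon that carries the isobutyl group. C3 bears a methyl group, and C7 bears a hydrogen.

Which bonds must change? C3-N5 breaks and N8-C7 breaks, two bonds in all, and N5 and N8 leave as a molecule of dinitrogen. In the ring that stays behind, C3-N6 rises to a double bond, C7-N9 rises to a double bond, and N9-N6 drops to a single bond. The organic product has a six-membered ring.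

As drawn, from left to right, this step is a retro-Diels-Alder loss of dinitrogen from the bicyclic adduct of an azine and an alkene.

Back to the forecaster, who had only these drawings to go on. How high should the barrier be? The forecaster reasoned that the driving force should be very large, since a very stable triple bond would form between N5 and N8 and the remaining ring would gain a conjugated azine system. The forecaster argued that so favourable a fragmentation should have a barrier below that of ordinary thermal cycloreversions. And the geometry? A step with that much driving force should reach an early transition state, with the breaking bonds stretched only in moderation. The forecaster judged that the methyl group would make C3 a tertiary bridgehead, better able to carry partial positive or radical character. C3-N5 should then stretch further than N8-C7. It concluded with one figure for the barrier, one distance for each breaking bond, and an early transition state.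

Now you can open the calculation. Energies are given in free energy (harmonic, 1 M) at ωB97X-D/def2-SVP//B3LYP-D3(BJ)/def2-SVP in the gas phase, unless something else is named, and a barrier is counted from the reactant at its lowest located minimum. What does the whole step give back? The calculation arrives at a reaction energy of -44.3 kcal/mol in free energy (harmonic, 1 M) between the separate, relaxed molecules of the two sides at ωB97X-D/def2-SVP//B3LYP-D3(BJ)/def2-SVP in the gas phase. And how high is the pass on the way there? Between the reactant and the saddle point stands a barrier in free energy (harmonic, 1 M) above the reactant at its lowest located minimum at ωB97X-D/def2-SVP//B3LYP-D3(BJ)/def2-SVP in the gas phase that comes to 12.1 kcal/mol. The blind forecast of 23.0 kcal/mol for the barrier in free energy (harmonic, 1 M) above the reactant at its lowest located minimum at ωB97X-D/def2-SVP//B3LYP-D3(BJ)/def2-SVP in the gas phase was 10.9 kcal/mol too high.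

Next come the distances. Take C3-N5: the optimised reactant has a C3-N5 distance of 1.48 Å at the reactant end of the path, and the saddle point has a C3-N5 distance of 1.84 Å at the transition state. The forecast of 2.15 Å for C3-N5 was 0.31 Å too long. Now the other bridgehead, where the reactant has an N8-C7 distance of 1.47 Å at the reactant end of the path and the saddle point has an N8-C7 distance of 1.79 Å at the transition state. The forecast of 2.05 Å for N8-C7 was 0.26 Å too long. Set the two side by side: N8-C7 at the transition state, 1.79 Å, is shorter than C3-N5, 1.84 Å.

One convention before we look at the electrons: the charges are IAO charges and the bond orders are of Wiberg's kind, in the IAO basis, at B3LYP-D3(BJ)/def2-SVP. What do the two departing nitrogens carry? The reactant has N5 with a charge of -0.12 e at the reactant end of the path and N8 with a charge of -0.11 e. The saddle point has N5 with a charge of -0.06 e at the transition state and N8 with a charge of -0.05 e.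

And the two bonds that are breaking? The bond order of C3-N5 at the transition state, 0.53, and that of N8-C7, 0.58, are about the same. In the ring that stays, the saddle point has C3-N6 with a bond order of 1.27 at the transition state and C7-N9 with a bond order of 1.28, along with N9-N6 with a bond order of 1.53. The departing pair shows N5-N8 with a bond order of 2.34.

How far has each breaking bond come? C3-N5 has made 44% of its change in bond order, and N8-C7 has made 41% of its change in bond order. On average the two breaking bonds stand at 43% of their change in bond order, with a synchronicity of 0.96 at the transition state. Along the path the bonds change in one stage.

So where on the path does the saddle point stand? The blind forecast that the transition state would be early does not hold: the saddle point is central.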